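`Fc1c(F)c(F)c([C@@H:2]([CH3:6])[O:5][CH:1]=[O:8])c(F)c1F>>Fc1c(F)c(F)c([CH:2]=[CH2:6])c(F)c1F.[O:5]=[CH:1][OH:8]`

`Fc1ccccc1[C@@H:2]([CH3:6])[O:5][CH:1]=[O:8]>>Fc1ccccc1[CH:2]=[CH2:6].[O:5]=[CH:1][OH:8]`

The two reactions shown share their class: either one, taken from left to right as drawn, is an ester pyrolysis (syn elimination of an acid from a carboxylic or carbonic ester).

The single change between the two structures is the ring on C2: the pentafluorophenyl member has fluorine on all five ring carbons beside the one bonded to C2, while the 2-fluorophenyl member has fluorine on one of them, next to the carbon bonded to C2, and hydrogen on the other four. On the left-hand side of each reaction stands one molecule, the formate ester. Its C2 carries the ring, one hydrogen, the methyl group C6 and the ester oxygen O5; O5 is bonded to the formyl carbon C1, and C1 is double-bonded to O8. On the right-hand side stand two molecules: an alkene with the ring on C2, and formic acid, which holds none of the ring. In both members H6-O8 forms, H6-C6 breaks and C2-O5 breaks. C6-C2 rises to a double bond, O5-C1 rises to a double bond, and C1-O8 drops to a single bond. H6, a methyl hydrogen on the left-hand side, stands on O8 in the acid on the right-hand side. The changed group is bonded directly to C2, an atom whose bonds change, both in the ester and in the alkene. Its fluorine atoms sit further off, on ring carbons separated from C2 by the ring carbon bonded to it.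

Only the level changes; the reaction energies stay electronic and in the gas phase; right-hand side less left-hand side, taken between the separate, relaxed molecules of the two sides: that is either member's reaction energy; the structures of reactants and products were optimised once, at B3LYP-D3(BJ)/def2-SVP, and both levels use them; reaction energies are ranked with their signs, the more negative being the lower, and not ranked at 1.0 kcal/mol or less apart.

The reaction energies at B3LYP/def2-SVP are 13.9 kcal/mol (the pentafluorophenyl member) and 15.4 kcal/mol (the 2-fluorophenyl member): a difference of 1.5 kcal/mol, and the pentafluorophenyl member lies lower.

Taken at B3LYP-D3(BJ)/def2-SVP, the reaction energy is 18.7 kcal/mol in the pentafluorophenyl member's case and 19.6 kcal/mol in the 2-fluorophenyl member's; the two differ by 0.9 kcal/mol: too close to call.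

The difference, the 2-fluorophenyl member's reaction energy less the pentafluorophenyl member's, is what a formal exchange would cost or give: the 2-fluorophenyl member's reaction forwards together with the pentafluorophenyl member's backwards.

As the level changes, the pentafluorophenyl member's reaction energy shifts by +4.8 kcal/mol, the 2-fluorophenyl member's by +4.2 kcal/mol; that takes the difference from +1.5 kcal/mol to +0.9 kcal/mol: a change of 0.6 kcal/mol.

Within the class (156 counted pairs from 168 reactions), a pair's difference changes by a median of 0.3 kcal/mol, against 4.5 kcal/mol for a reaction energy alone, both as sizes; in eight pairs out of ten the change is 1.0 kcal/mol or less; 85 pairs can be ranked at B3LYP/def2-SVP, and at B3LYP-D3(BJ)/def2-SVP the ranking is unchanged in 77, reversed in none and lost, as too close, in 8; this pair is part of that count.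

If a further pair from the class is to be judged, take the difference at B3LYP-D3(BJ)/def2-SVP to be its value at B3LYP/def2-SVP: within 1.0 kcal/mol of that value eight times out of ten; the lower member stays the lower in 77 of 85 pairs that can be ranked; for a single reaction energy the median shift is 4.5 kcal/mol, two times the difference's 0.3 kcal/mol or more; agreement between the two settings is counted; the accuracy of either level is a separate matter.

This pair's own difference changes by 0.6 kcal/mol between the two settings, within the rule's 1.0 kcal/mol; at B3LYP/def2-SVP the lower reaction energy belongs to the pentafluorophenyl member; at B3LYP-D3(BJ)/def2-SVP the call is too close.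

How often such an estimate holds was counted on some computed cases of the class; for further cases it may hold less often.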